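Which bonds have to be made and broken in `COC[C:1]#[N+:5][S-:9].C1C[C:7](=[O:3])CCO1>>COC[C:1]1=[N:5][S:9][O:3][C:7]12CCOCC2`? Two form, C1-C7 and S9-O3, and two multiple bonds each give up one bond: C7-O3 drops to a single bond, and C1-N5, triple as drawn, stands double in the product.

The step drawn here, read from left to right, is a 1,3-dipolar cycloaddition of a nitrile sulfide to a carbonyl group. This way round is one of two ways in which these two partners could add; calculation alone does not settle which way such partners take in an experiment.

What are the two molecules? The nitrile sulfide `COC[C:1]#[N+:5][S-:9]` is an open chain: a methoxymethyl group on C1, then N5 with a formal positive charge, then S9 with a formal negative charge. The carbonyl partner `[O:3]=[C:7]1CCOCC1` is a six-membered ring with one ether oxygen, and its ketone carbon C7, bearing O3, stands opposite that oxygen.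

What is new in the product? `COC[C:1]1=[N:5][S:9][O:3][C:7]12CCOCC2` holds a new five-membered ring of C1, N5, S9, O3 and C7. C7 is a spiro centre shared with the six-membered ether ring, S9 carries N5 and O3, and neither sulfur nor nitrogen bears a formal charge.

Counted from the separated molecules: electronic energies, gas phase, geometries from B3LYP-D3(BJ)/def2-SVP throughout. -2.4 kcal/mol: by so much this step's barrier moves from M06-2X/def2-TZVP, 23.0 kcal/mol, to ωB97M-V/def2-TZVP, 20.6 kcal/mol. The moves of 52 steps computed alike in its class have the median -1.9 kcal/mol; eight of ten moves range from -2.4 kcal/mol to -1.4 kcal/mol: this step lies at the lower edge of that span. The ωB97M-V/def2-TZVP barrier of a next step computed alike is estimated from its M06-2X/def2-TZVP barrier by adding the class's median, and 0.5 kcal/mol is the allowance: of the steps counted, eight of ten or more bear that out. With no median added, this step's two barriers, 23.0 kcal/mol and 20.6 kcal/mol, are 2.4 kcal/mol apart; the sum with the median is 21.1 kcal/mol, 0.5 kcal/mol the distance left: within the allowance. The 52 steps counted do not include this step.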